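`N[C:1](=[O:5])[C@H:4](O)[NH2:2]`

The bonds of this step change in a ring of four reacting atoms at the saddle point, C1, N2, C4 and O5, and the reaction as drawn is `N[C:1](=[O:5])[C@H:4](O)[NH2:2]>>N[C:1]1([NH2:2])[O:5][C@@H:4]1O`. In this step, as in every member of its class, a carbon-nitrogen bond forms, a carbon-oxygen bond forms, a carbon-nitrogen bond breaks and a carbon-oxygen double bond becomes a single bond; the members are steps that start from one molecule, all from two public data sets and recomputed here. For the class it counts which bonds change and which of them share an atom, nothing else in the molecule; no member has more than 9 non-hydrogen atoms.

What is the starting molecule? It is a primary amide on a two-carbon chain. C1 is the carbonyl carbon: it carries O5 by a double bond, an unlabelled amino group and its neighbour C4. C4 carries a hydrogen, a hydroxyl group and N2, an amino nitrogen with two hydrogens. The molecule is neutral, and O5 has C1 as its sole neighbour.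

Which bonds change between these labelled atoms? N2 changes carbon: C4-N2 breaks and C1-N2 forms. O5 gains a second carbon neighbour: C4-O5 forms, and C1-O5 drops to a single bond.

What is new in the product? It is an isomer of the starting molecule with a ring of three atoms, an epoxide made of C1, O5 and C4. C1 now bears two amino groups, and C4 bears the ring oxygen beside its hydrogen and hydroxyl group.

Measured from the minimum at the reactant end of the path, the two barriers share one level, B3LYP-D3(BJ)/def2-SVP in the gas phase, which also gave geometries and harmonic frequencies; in this class one molecule passes through the saddle point. The zero-point energy is the vibrational energy left at absolute zero; the saddle point's share less the starting point's is added to the electronic barrier. With zero-point energy the barrier of this step reads 77.0 kcal/mol, in electronic energy 79.1 kcal/mol: they differ by the correction, -2.1 kcal/mol. 104 steps of the class are counted: their median correction is -1.8 kcal/mol, and four of five run from -3.2 kcal/mol to -0.8 kcal/mol; this step's correction lies inside that range. On a further step of the class take 1.8 kcal/mol off the electronic barrier and keep a margin of 1.4 kcal/mol: that held in at least four of five counted steps. Applied here the rule yields 77.3 kcal/mol, the calculation 77.0 kcal/mol; that leaves 0.3 kcal/mol, which is inside the margin.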